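Every bond survives this step, and the start and the end share a single drawing, with each atom keeping its neighbours throughout. The neural network potential OrbMol v2 produced the geometries and energies. The discussion takes up a set of molecules that carry out the same step on different frameworks. Each shows a turn around the bond that joins two aromatic rings, by way of the flat form.

Case A, `c1cc[cH:6][c:8](-[c:1]2[cH:3][nH]c3ccc(c[c:2]32)OC)[c:7]1[C:5](C)=O`, is an indole with a methoxy group on its six-membered ring, and its moving part is the bond C8-C1, which joins the five-membered ring to a benzene ring. Next to the axis of case A, C2 belongs to a fused ring, C3 bears a hydrogen, C7 bears an acyl carbon and C6 bears a hydrogen. Going through the plane brings C7 of case A past C3 and C6 past C2. The group joined through C7-C5 of case A turns as well. Before the turn the twist of one ring against the other of case A is about 50°, at the transition state 6°, after the turn about 50°.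

Case B, `[c:9]1(-[c:13]2[c:14](-[c:16]3[c:11](cc(c[cH:10]3)F)F)[nH:15]c(-c3ccccc3)c2)ccncc1`, is a pyrrole with a phenyl group on the carbon at the far side of N15, and its moving part is the bond C14-C16, which leads to a benzene ring carrying fluorine. The aryl ring on C13 is a pyridine, attached through C9. Next to the axis of case B, N15 bears a hydrogen, C13 bears an aryl ring, C10 bears a hydrogen and C11 bears a fluorine. At the transition state C13 of case B faces C10 and N15 faces C11. The group joined through C13-C9 of case B turns as well. At the saddle point the angle between the two ring planes of case B comes to 1°; it is about 40° before the turn and about 40° after the turn.

Case C, `[c:23]1(-[c:21]2ccccc2)ccc[cH:22][c:26]1-[c:20]1[c:25](ccc[cH:18]1)[CH:24]=O`, is a chain of benzene rings with an aldehyde group on the ring at one end, and its moving part is the bond C20-C26, which links that ring to the middle ring. Of the four atoms beside the axis of case C, C18 bears a hydrogen, C25 bears an acyl carbon, C22 bears a hydrogen and C23 bears an aryl ring. Going through the plane brings C25 of case C past C22 and C18 past C23. The group joined through C24-C25 of case C turns as well. C23-C21 of case C turns as well on the way. At the saddle point the twist of one ring against the other of case C comes to 7°; it is about 65° before the turn and about 60° after the turn.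

With these frameworks side by side, how do the barriers rank? Counting starts at the starting minimum, with gas-phase electronic energy. The computation shows a climb of 8.0 kcal/mol to the saddle point for case A and a climb of 2.6 kcal/mol to the saddle point for case B. The last of the set requires a climb of 17.6 kcal/mol to the saddle point for case C. Each barrier comes from one starting conformer only.

The second minimum of case A sits 3.4 kcal/mol above the first. The end minus the start of case B is 0.2 kcal/mol, too little to call one the lower. The end minus the start of case C comes to 0.0 kcal/mol, and the two count as level. From the lowest barrier to the highest the order is case B, case A, case C.

The saddle-point geometries add a contact for each case, beginning with the indole. On the edge where C7 of case A faces C3, the closest contact at the transition state is C5···H3 at 2.30 Å. The potential was trained to match ωB97M-V/def2-TZVPD. The pyrrole supplies the next contact. At the transition state, where C13 of case B meets C10, C9···H10 is down to 2.38 Å. The molecules differ in more than the groups beside the axis. The aldehyde hydrogen supplies the contact in the remaining case. Where C25 of case C passes C22, H24···H22 closes to 1.96 Å at the saddle. Each molecule has a single located transition state here, and more may exist.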